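On the diene `[CH2:9]=[CH:7][C:8](=[CH2:3])C1CC1`, a cyclopropyl group sits on C8, an inner carbon of the four-carbon chain. Its inner neighbour C7 carries one hydrogen, and the two ends, C3 and C9, are unsubstituted methylene carbons. C3 is joined to C8 by a double bond, and C9 is joined to C7 by the other double bond. The alkene `[CH2:6]=[C:2](Br)C=O` has both of its substituents on one carbon: C2 bears a bromine atom and a formyl group, while C6 is an unsubstituted methylene end. With labels, the diene reads `C1CC1[C:8]([CH:7]=[CH2:9])=[CH2:3]` and the alkene `O=C[C:2](Br)=[CH2:6]`.

The two molecules join through the ends of the diene and the two carbons of the alkene. The new bond C9-C2 forms between the methylene end next to C7 and the carbon that bears the bromine atom and the formyl group. The new bond C3-C6 forms between the methylene end next to C8 and the methylene end of the alkene. In the same step, C7-C8 rises to a double bond, C9-C7 drops to a single bond, C8-C3 drops to a single bond and C2-C6 drops to a single bond.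

The product `O=C[C@:2]1(Br)[CH2:9][CH:7]=[C:8](C2CC2)[CH2:3][CH2:6]1` is a cyclohexene, a ring of six carbons with one double bond. Read round the ring, the atoms run C2, C9, C7, C8, C3, C6. C2 is a ring carbon that holds both the bromine atom and the formyl group, and the formyl group is drawn unchanged. The cyclopropyl group stays on C8, now a carbon of the ring's double bond, and its three-membered ring is drawn intact. C2 and C8 stand three bonds apart in either direction round the ring.

For this reaction's class there is a card, counted over 38 reactions that we computed ourselves; as drawn, each is a Diels-Alder reaction, and each has a path that joins its two ends; all of them are computed here along the path that puts the dienophile's carbonyl, cyano or nitro group exo (away from the diene's inner carbons) and places the carbon that bears it 1,4 to the diene's substituted carbon on the new ring, and pair a 2-substituted open-chain diene with a 1,1-disubstituted alkene. A barrier counts from the separated molecules; all energies are electronic, at ωB97M-V/def2-TZVP//B3LYP-D3(BJ)/def2-SVP in the gas phase. Eight of ten barriers of the card lie between 14.9 kcal/mol and 18.5 kcal/mol; the median is 16.8 kcal/mol. As an estimate for a member left out, the median of the others has a mean absolute error of 1.4 kcal/mol; for 82% of the members it lies within two kcal/mol. For this reaction the estimate, the median of the other members, is 17.0 kcal/mol. The barrier from the calculation itself is 14.2 kcal/mol. This barrier lies under the lower end of the span in which eight of ten of the card's barriers lie. The estimate came out 2.8 kcal/mol too high, a miss larger than the card's mean error of 1.4 kcal/mol. At the saddle point, C9-C2 measures 2.51 Å to 2.79 Å in eight of ten of the card's reactions, 2.61 Å by the card's estimate and 2.78 Å in the calculation; C3-C6 measures 1.99 Å to 2.09 Å in eight of ten of the card's reactions, 2.04 Å by the card's estimate and 2.00 Å in the calculation. Judged by how far the bond changes have come, the transition state is early.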